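The groups at the reacting atoms can be read straight off the drawing of the step, `NC([CH:4]=[O:7])[CH:8](N)[OH:3]>>NC([CH2:4][OH:7])[C:8](N)=[O:3]`. A carbon-hydrogen bond forms, a hydrogen-oxygen bond forms, a carbon-hydrogen bond breaks, a hydrogen-oxygen bond breaks, a carbon-oxygen single bond becomes a double bond and a carbon-oxygen double bond becomes a single bond: this pattern the step shares with the other members of its class, steps that start from one molecule, all from two public data sets, all recomputed alike. In the steps of one class the same bonds change and the same ones share an atom; the members have at most 10 non-hydrogen atoms. C4 is an aldehyde carbon: it bears one hydrogen and is double-bonded to O7. C8 carries an amino group, the hydrogen H8 and the hydroxyl group made up of O3 and H3. C4 and C8 are not bonded to each other; both hang on one unlabelled carbon, which bears an amino group of its own and a hydrogen. The reactant is a chain of three carbons, with an aldehyde at one end and, at the other, a carbon holding both nitrogen and oxygen. Two hydrogens move in this step, from the C8 end to the C4 end. C8-H8 breaks and C4-H8 forms; O3-H3 breaks and O7-H3 forms. C8-O3 rises to a double bond, and C4-O7 drops to a single bond. At the saddle point the reacting atoms form a ring of six atoms. The product, `N[C:8](=[O:3])C(N)[CH2:4][OH:7]`, is new at both ends: C4 now bears two hydrogens and the hydroxyl group of O7, and C8 is the carbon of an amide group. Counted from the minimum at the reactant end of the path: electronic energies, gas phase, geometries from B3LYP-D3(BJ)/def2-SVP throughout. +4.5 kcal/mol: by so much this step's barrier moves from B3LYP-D3(BJ)/def2-SVP, 43.7 kcal/mol, to ωB97M-V/def2-TZVP, 48.2 kcal/mol. The 80 steps of its class computed alike show +3.2 kcal/mol in the median for that change, eight of ten between +1.9 kcal/mol and +5.4 kcal/mol: this step lies inside that span. For a next step of this class computed alike, add the class's median to its barrier at B3LYP-D3(BJ)/def2-SVP and allow 2.2 kcal/mol either way for the barrier at ωB97M-V/def2-TZVP: the sum lay that near in eight of ten or more of the steps counted. Left as it stands, this step's 43.7 kcal/mol at B3LYP-D3(BJ)/def2-SVP lies 4.5 kcal/mol from its barrier at ωB97M-V/def2-TZVP; the class's median added gives a sum of 46.9 kcal/mol, 1.3 kcal/mol away: within the allowance. This step is one of the 80 steps counted.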